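What did the forecaster have in hand, and what was kept from it? It had the drawn structures, the list of bonds that change, and the questions to be answered. It had no energy, no length and no bond order. The starting molecule is `CC(N)[CH:6]1[CH2:4][CH:7]1[N:2]=[C:1]=N`, a three-membered carbon ring made of C6, C4 and C7. C7 carries the nitrogen N2 of a cumulated chain whose middle carbon is C1. The products are `CC(N)[CH:6]=[CH2:4]` and `[H]/N=[c:1]1\[n:2][cH:7]1`. Reading one side against the other, C7-C6 breaks and C7-C4 breaks, and C6-C4 rises to a double bond in the alkene that leaves. C1-C7 forms, so a new three-membered ring of C1, N2 and C7 closes.

The forecaster pictured C7 as a carbene-like carbon that is pushed out of the ring and caught by C1. It reasoned that cutting two ring bonds at one carbon would be repaid only in part by the opening of the old ring and the new pi bond. It thought that the lone pair of N2 should soften the carbene character at C7, but that C1 would have to bend sharply to close a small and unfavourable ring. From this it expected a very high barrier. The forecaster argued that the substituents next to C6 should help the emerging alkene a little, so that C7-C6 would be the more stretched of the two breaking bonds. It expected both of them to be strongly elongated at the saddle point, with C1-C7 already made to a large extent as compensation. The forecaster concluded that the transition state should lie late, since so much reorganisation would precede it.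

What has to be known to begin with? The geometry of the saddle point, and where the two breaking bonds started. The optimised reactant has a C7-C6 distance of 1.51 Å at the reactant end of the path and a C7-C4 distance of 1.51 Å. At the saddle point the calculation finds a C7-C6 distance of 2.16 Å at the transition state. On that bond, the forecast of 2.25 Å for C7-C6 is 0.09 Å longer than the calculated value and counts as a hit. How does its neighbour stand? The same structure shows a C7-C4 distance of 1.87 Å. The forecast of 2.15 Å for C7-C4 is 0.28 Å longer than the calculated value. The new bond comes out with a C1-C7 distance of 1.44 Å, to be set beside a C1-C7 distance of 1.39 Å at the product end of the path.

Is this structure a true saddle point, and what moves in it? It has a single imaginary frequency of 552i cm-1. Within that motion, of the stretching of the three forming and breaking bonds in the imaginary mode, C7-C4 makes up 65%, while of the stretching of the three forming and breaking bonds in the imaginary mode, C1-C7 makes up 5%.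

Lengths alone do not tell how much bonding remains. For that a convention is needed: charges are IAO charges and bond orders are Wiberg bond orders in the IAO basis, at B3LYP-D3(BJ)/def2-SVP. By this measure, the bond order of C7-C6 at the transition state, 0.19, is smaller than that of C7-C4, 0.50. The alkene bond in the making has a bond order of 1.43 for C6-C4 at the transition state. How far has each bond travelled? C1-C7 stands at 86% of its change in bond order, and C7-C6 stands at 80% of its change in bond order. For the remaining bond, C7-C4 stands at 48% of its change in bond order. Over the set, on average the three forming and breaking bonds stand at 71% of their change in bond order. Regarding the position of the saddle point, the blind forecast that the transition state would be late holds: the transition state is late.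

Does charge pile up anywhere on the way? C6 carries a charge of -0.13 e on C6 at the reactant end of the path and a charge of -0.01 e on C6 at the transition state. C7 carries a charge of -0.02 e on C7 at the reactant end of the path and a charge of -0.01 e on C7 at the transition state.

What remains is the cost, and a cost needs a stated convention: unless something else is named, an energy here is an electronic energy at M06-2X/def2-TZVP on geometries from B3LYP-D3(BJ)/def2-SVP in the gas phase, and a barrier is counted from the minimum at the reactant end of the path. Where does the path end? The two ends are separated by a reaction energy of 43.8 kcal/mol in electronic energy between the minima at the two ends of the path at M06-2X/def2-TZVP//B3LYP-D3(BJ)/def2-SVP in the gas phase. How does the climb depend on the method? One answer is a 68.8 kcal/mol barrier in electronic energy above the minimum at the reactant end of the path at B3LYP-D3(BJ)/def2-SVP in the gas phase. A second is a 67.5 kcal/mol barrier in electronic energy above the minimum at the reactant end of the path at ωB97M-V/def2-TZVP//B3LYP-D3(BJ)/def2-SVP in the gas phase. The third is a 67.4 kcal/mol barrier in electronic energy above the minimum at the reactant end of the path at M06-2X/def2-TZVP//B3LYP-D3(BJ)/def2-SVP in the gas phase. Against this value, the blind forecast of 62.0 kcal/mol for the barrier in electronic energy above the minimum at the reactant end of the path at M06-2X/def2-TZVP//B3LYP-D3(BJ)/def2-SVP in the gas phase lies 5.4 kcal/mol under the calculated value.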